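`CN(C)C(=O)[C@H:11]1[CH2:10][C@@H:6]2[CH:2]=[CH:3][C@H:4]1[CH:8]=[CH:9]2>>CN(C)C(=O)[CH:11]=[CH2:10].[cH:6]1[cH:2][cH:3][cH:4][cH:8][cH:9]1`

`O=C(C(F)(F)F)[C@@H:11]1[CH2:10][C@@H:6]2[CH:2]=[CH:3][C@H:4]1[CH:8]=[CH:9]2>>O=C(C(F)(F)F)[CH:11]=[CH2:10].[cH:6]1[cH:2][cH:3][cH:4][cH:8][cH:9]1`

As drawn, from left to right, either reaction is a retro-Diels-Alder loss of an alkene from a bicyclooctadiene to an arene.

In both reactions the same skeleton comes apart. Each starting molecule is a bicyclic cage of eight ring carbons with two bridgeheads. In the labelled drawing the bridgeheads are C4 and C6, and three bridges join them: the alkene bridge of C2 and C3, the alkene bridge of C8 and C9, and the saturated bridge of C10 and C11. Two bonds break, C6-C10 and C4-C11, and these are the links of the saturated bridge to the bridgeheads. No new bond joins atoms that were apart. C11-C10 stays as the link between the departing carbons and rises to a double bond. The six carbons C6, C2, C3, C4, C8 and C9 stay in their ring and end up as benzene, the same product in both reactions.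

The change lies in one group, on C11, an atom at one end of the breaking bond C4-C11. A carbonyl group sits there in both. In the dimethylcarbamoyl member its carbon carries a dimethylamino nitrogen, an amide; in the trifluoroacetyl member it carries a trifluoromethyl group, a ketone. C10 is a plain methylene in both. The second product is the alkene with that group still on C11: an unsaturated amide from the dimethylcarbamoyl member, an unsaturated ketone from the trifluoroacetyl member.

No structure is optimised anew in the solvent model: the geometries are the gas-phase ones; at 1.0 kcal/mol or less a gap counts as too close to call; both members' barriers are counted from the reactant at its lowest located minimum; all barriers here are electronic energies from one level, B3LYP-D3(BJ)/def2-SVP.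

The barriers in the gas phase are 23.0 kcal/mol for the dimethylcarbamoyl member and 18.2 kcal/mol for the trifluoroacetyl member; the gap is 4.8 kcal/mol, and the lower barrier is the trifluoroacetyl member's.

For the dimethylcarbamoyl member the barrier in a conductor-like polarizable continuum model of acetonitrile is 22.4 kcal/mol, for the trifluoroacetyl member it is 16.2 kcal/mol: the two lie 6.2 kcal/mol apart, and the trifluoroacetyl member has the lower barrier.

The dimethylcarbamoyl member's barrier moves by -0.6 kcal/mol from the gas phase to the conductor-like model of acetonitrile, the trifluoroacetyl member's by -2.0 kcal/mol; the gap, the trifluoroacetyl member's barrier less the dimethylcarbamoyl member's, goes from -4.8 kcal/mol to -6.2 kcal/mol: a move of 1.4 kcal/mol.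

Among 130 counted pairs that 110 reactions of the class form, 0.6 kcal/mol is the median size of a barrier's move and 0.3 kcal/mol that of a gap's; eight of ten gaps move by 0.8 kcal/mol or less; the order that is called in the gas phase, in 61 pairs, stands in the conductor-like model of acetonitrile in 59, is turned round in none and is too close to call in 2; the class's count takes in this pair too.

Where a further pair of the class comes in, the gap in the gas phase carries over to the conductor-like model of acetonitrile as it is, within 0.8 kcal/mol in eight cases of ten; a single barrier is another matter: its median move, 0.6 kcal/mol, is at least twice the gap's, 0.3 kcal/mol; these numbers are on the change of medium alone, not on how true the continuum model is.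

The gap of this pair moves by 1.4 kcal/mol, which lies beyond the 0.8 kcal/mol that covers eight cases of ten; the trifluoroacetyl member has the lower barrier in the gas phase and in the conductor-like model of acetonitrile alike: the order holds.

How often such an estimate holds was counted on some computed cases of the class; for further cases it may hold less often.

With the geometries unchanged, a better level, ωB97M-V/def2-TZVP, gives gas-phase barriers of 30.7 kcal/mol for the dimethylcarbamoyl member and 26.8 kcal/mol for the trifluoroacetyl member.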